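The forecaster could see the structures, the bonds that change, the level and the medium. It could not see any energy, length or charge from the calculation.

What does the step do to the atoms? The reaction as drawn is `C[C:2](=[CH2:3])/[CH:5]=[C:7](/c1ccccc1)[CH3:8]>>C[C:2]([CH3:3])=[CH:5][C:7](c1ccccc1)=[CH2:8]`. The step drawn here, read from left to right, is a [1,5]-sigmatropic hydrogen shift. C7 carries the phenyl ring and the methyl carbon C8, which holds H8. C2 carries a methyl group and the methylene end C3, and C5 stands between C7 and C2, so the chain runs C8, C7, C5, C2, C3. H8-C8 breaks and H8-C3 forms. C2-C3 and C7-C5 drop to a single bond, while C5-C2 and C8-C7 rise to a double bond.

What height should such a step have? The forecaster reasoned that the two sides are nearly balanced. It reasoned that each side keeps the phenyl ring in conjugation, and it judged the step close to thermoneutral. The forecaster thought the phenyl ring might stabilize the delocalized transition state a little. The shift should still be costly because the migrating hydrogen must bridge two carbons through partly broken and partly formed bonds. The diene would also have to take an s-cis shape with the phenyl ring pushed out of plane. The forecaster expected a barrier a little below that of the bare diene.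

What look should the transition state have? The forecaster inferred a central position from a near-thermoneutral step and a cyclic array. It expected the hydrogen nearly midway between the two carbons. The forming bond to C3 should be just slightly longer than the breaking bond to C8.

How high is the climb? Unless something else is named, an energy here is an electronic energy at ωB97M-V/def2-TZVP on geometries from B3LYP-D3(BJ)/def2-SVP in the gas phase and a barrier is counted from the minimum at the reactant end of the path. The calculation gives a barrier of 36.8 kcal/mol at ωB97M-V/def2-TZVP//B3LYP-D3(BJ)/def2-SVP in the gas phase, in electronic energy, above the minimum at the reactant end of the path. The blind forecast of 37.0 kcal/mol for the barrier in electronic energy above the minimum at the reactant end of the path at ωB97M-V/def2-TZVP//B3LYP-D3(BJ)/def2-SVP in the gas phase turned out 0.2 kcal/mol too high, which counts as a hit.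

What kind of point stands at the top? The optimised structure has a single imaginary frequency of 1635i cm-1, and the path has a single stage.

Where is H8 at that point? The path opens with an H8-C8 distance of 1.10 Å at the reactant end of the path. The saddle point then shows an H8-C8 distance of 1.42 Å at the transition state. The forecast of 1.40 Å for H8-C8 turned out 0.02 Å too short, which counts as a hit. On the receiving side, the same structure has an H8-C3 distance of 1.44 Å. The forecast of 1.44 Å for H8-C3 turned out exactly right, which counts as a hit. H8-C3 at the transition state, 1.44 Å, and H8-C8, 1.42 Å, are about the same. The path closes with an H8-C3 distance of 1.10 Å at the product end of the path.

What happens to the charges on the three atoms involved in the transfer? By bond order is meant the Wiberg bond order in the IAO basis, by charge the IAO charge, at B3LYP-D3(BJ)/def2-SVP. The migrating atom carries a charge of 0.14 e on H8 at the reactant end of the path and then a charge of 0.15 e on H8 at the transition state. The carbon that gives up the hydrogen has a charge of -0.39 e on C8 at the reactant end of the path and then a charge of -0.36 e on C8 at the transition state. The carbon that receives it has a charge of -0.31 e on C3 at the reactant end of the path and then a charge of -0.36 e on C3 at the transition state.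

How does the saddle point look in its bonds? The two bonds to the hydrogen appear as H8-C3 with a bond order of 0.46 and H8-C8 with a bond order of 0.47. Along the carbon chain, the structure shows C8-C7 with a bond order of 1.33 and C5-C2 with a bond order of 1.45. The same chain also holds C7-C5 with a bond order of 1.39 and C2-C3 with a bond order of 1.35. H8-C3 has made 48% of its change in bond order, and H8-C8 has made 51% of its change in bond order. The two forming and breaking bonds have made 49% of their change in bond order on average. H8-C3 makes up 49% of the stretching of the two forming and breaking bonds in the imaginary mode, and H8-C8 makes up 51% of the stretching of the two forming and breaking bonds in the imaginary mode. The blind forecast that the transition state would be central holds: the saddle point is central.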